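Start with what sits on the reacting atoms in `C[CH2:3][OH:9].c1cc(C[CH:1]=[O:5])ccn1>>C[CH:3]=[O:9].c1cc(C[CH2:1][OH:5])ccn1`. On the left, C3 carries a methyl group, the oxygen O9 with its hydrogen H9, and the hydrogen H3. In the partner, C1 is an aldehyde carbon, doubly bonded to O5, and a methylene group joins it to a pyridine ring at the position opposite the ring nitrogen. As drawn, from left to right, this step is an uncatalysed transfer of two hydrogens from an alcohol to a carbonyl group.

Both hydrogens that move start on the alcohol: H3 on C3 and H9 on O9. Both end on the carbonyl group: the former H3 on C1 and the former H9 on O5. So H3-C1 and H9-O5 form, while H3-C3 and O9-H9 break. On the drawing, C3-O9 rises to a double bond and C1-O5 drops to a single bond.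

The drawing stops there. As someone who makes molecules, I want to know how high the saddle point stands and which side of the arrow lies lower in energy. I also want to know how much of a quoted barrier depends on the level behind it. How far apart are the numbers for this one saddle point?

The saddle point and the minima on both sides were optimised at B3LYP-D3(BJ)/def2-SVP, and the other levels are single points on those structures. Here the level is B3LYP-D3(BJ)/def2-SVP in the gas phase, energies are told in electronic energy and a barrier is measured from the separated molecules, save where something else is named. For the geometry's own level, the calculation gives a barrier of 18.3 kcal/mol in electronic energy above the separated molecules at B3LYP-D3(BJ)/def2-SVP in the gas phase. Between the two sides stands a -3.3 kcal/mol reaction energy in electronic energy between the separate, relaxed molecules of the two sides at B3LYP-D3(BJ)/def2-SVP in the gas phase.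

Next, take the basis set and leave everything else as it was. That single point returns a barrier of 21.3 kcal/mol in electronic energy above the separated molecules at B3LYP-D3(BJ)/6-31G(d)//B3LYP-D3(BJ)/def2-SVP in the gas phase. Going from B3LYP-D3(BJ)/def2-SVP to B3LYP-D3(BJ)/6-31G(d)//B3LYP-D3(BJ)/def2-SVP, in electronic energy in the gas phase, raises the barrier, counted from the separated molecules, by 3.0 kcal/mol. For the two sides, the same calculation has a -3.1 kcal/mol reaction energy in electronic energy between the separate, relaxed molecules of the two sides at B3LYP-D3(BJ)/6-31G(d)//B3LYP-D3(BJ)/def2-SVP in the gas phase.

Now keep that second basis set and swap the functional. What does the saddle point look like in energy then? This last single point returns a barrier of 24.6 kcal/mol in electronic energy above the separated molecules at M06-2X/6-31G(d)//B3LYP-D3(BJ)/def2-SVP in the gas phase. Going from B3LYP-D3(BJ)/def2-SVP to M06-2X/6-31G(d)//B3LYP-D3(BJ)/def2-SVP, in electronic energy in the gas phase, raises the barrier, counted from the separated molecules, by 6.3 kcal/mol. The two sides of the arrow stand apart by a -3.3 kcal/mol reaction energy in electronic energy between the separate, relaxed molecules of the two sides at M06-2X/6-31G(d)//B3LYP-D3(BJ)/def2-SVP in the gas phase.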